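One aldehyde, `[O:6]=[CH:7]C(F)F`, meets two dienes that differ in one group: `CCC[C:5]([CH:9]=[CH2:8])=[CH2:2]` carries a propyl group on C5, and `Br[C:5]([CH:9]=[CH2:8])=[CH2:2]` carries a bromine atom on that carbon. The aldehyde bears two fluorines on the carbon attached to C7. For the propyl member the reaction as drawn is `CCC[C:5]([CH:9]=[CH2:8])=[CH2:2].FC(F)[CH:7]=[O:6]>>CCC[C:5]1=[CH:9][CH2:8][C@@H:7](C(F)F)[O:6][CH2:2]1`, and the bromo member differs only in the group on C5. Two bonds form, C8-C7 and C2-O6, and a six-membered ring containing one oxygen closes. C9-C5 rises to a double bond, while C2-C5, C8-C9 and C7-O6 drop to single bonds. The varied group stands next to a reacting atom: C5 is bonded to C2, the diene end that takes up O6.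

From these structures the forecaster expected the diene to supply the electrons, with the two fluorines making the carbonyl strongly electron-poor. The forecaster reasoned that a propyl group would act as a mild donor and raise the diene's occupied pi system. It reasoned that the alkyl chain would add some dispersion contact with the aldehyde. The forecaster argued that bromine would pull electron density out of the diene by induction and that its lone pairs would return only a weak share. It also expected a little repulsion between bromine and the incoming oxygen. The forecaster concluded that the propyl diene would have the lower barrier, and that the gap should stay limited with both groups set off the diene's termini.

Here the level is ωB97M-V/def2-TZVP//B3LYP-D3(BJ)/def2-SVP in the gas phase, energies are told in electronic energy and a barrier is measured from the separated molecules, save where something else is named. The blind forecast that the propyl member would have the lower barrier holds: the barrier in electronic energy above the separated molecules at ωB97M-V/def2-TZVP//B3LYP-D3(BJ)/def2-SVP in the gas phase for the bromo member, 21.3 kcal/mol, is higher than that for the propyl member, 19.2 kcal/mol. As for the size of the gap, the blind forecast of 2.0 kcal/mol for the gap by which the propyl member would lie below the other, both barriers taken in electronic energy above the separated molecules at ωB97M-V/def2-TZVP//B3LYP-D3(BJ)/def2-SVP in the gas phase, came out 0.1 kcal/mol too small, which counts as a hit. Read from one member to the other, the barrier in electronic energy above the separated molecules at ωB97M-V/def2-TZVP//B3LYP-D3(BJ)/def2-SVP in the gas phase of the propyl member lies 2.1 kcal/mol below that of the bromo member. A second pair of barriers belongs to the geometry calculation: the barrier in electronic energy above the separated molecules at B3LYP-D3(BJ)/def2-SVP in the gas phase for the propyl member, 11.1 kcal/mol, is lower than that for the bromo member, 14.4 kcal/mol.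

The transition states come next, and the group on C5 directs attention to its neighbour C2. The bond to ask about at that end is C2-O6. C2-O6 at the transition state of the propyl member, 2.12 Å, is longer than that bond at the transition state of the bromo member, 2.05 Å. At the opposite end of the diene stands C8-C7, where C7 carries the difluoromethyl group. C8-C7 at the transition state of the propyl member, 2.03 Å, is shorter than that bond at the transition state of the bromo member, 2.09 Å.

Bond orders are Wiberg bond orders in the IAO basis, at B3LYP-D3(BJ)/def2-SVP, and they give a second view of C8-C7 and C2-O6. The mean share of their change in bond order that the two forming bonds have made at the transition state of the bromo member, 39%, and that at the transition state of the propyl member, 39%, are about the same. For the place of the saddle point on the path, the transition state is early in both members. How evenly the two bonds change is a separate question: the synchronicity at the transition state of the bromo member, 0.89, is larger than that at the transition state of the propyl member, 0.81. The step ends in the products `CCCC1=CC[C@@H](C(F)F)OC1` and `FC(F)[C@@H]1CC=C(Br)CO1`, and the reaction energy in electronic energy between the separate, relaxed molecules of the two sides at ωB97M-V/def2-TZVP//B3LYP-D3(BJ)/def2-SVP in the gas phase for the bromo member, -34.6 kcal/mol, and that for the propyl member, -35.3 kcal/mol, are about the same.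

And the C2-O6 distance at the transition state: does it go along with the barrier here?

In this pair the lower barrier in electronic energy above the separated molecules at ωB97M-V/def2-TZVP//B3LYP-D3(BJ)/def2-SVP in the gas phase goes with the longer C2-O6 distance at the transition state.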